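What could the forecaster see, and what not? It saw the reactant `C=[CH:4][O:2][NH:6][CH2:8][OH:1]`, the two products `[O-:2][NH+:6]=[CH2:8]` and `C=[CH:4][OH:1]`, and which bonds change. It saw no number of any calculation.

What do the drawn structures say? In the reactant C4 is bonded to O2, O2 to N6, N6 to C8, and C8 to the hydroxyl oxygen O1. In the products O1 sits on C4, and the fragment of O2, N6 and C8 stands alone, with a formal negative charge on O2 and a formal positive charge on N6. So C4-O1 forms, while C8-O1 breaks and C4-O2 breaks. C8-N6 rises to a double bond. The five reacting atoms C4, O2, N6, C8 and O1 form a ring at the transition state.

How high did the forecaster think the barrier would be? The forecaster reasoned that substitution at an alkene carbon would be geometrically awkward when one bond forms and another breaks at that same carbon. It reasoned that the nitrogen lone pair should help at C8, and that O2 should be a tolerable leaving group. The forecaster thought that a charge-separated product in the gas phase would demand a good deal of bond reorganisation. It expected the barrier to be costly, and it named a figure for it.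

Where did it expect C4 to sit? The forecaster pictured C4 between the two oxygens with two partial bonds of comparable strength. It expected the forming bond to be still long, and it expected the breaking bond to be stretched to a somewhat smaller distance. The forecaster concluded that the transition state would be central.

What geometry does the calculation give at the saddle point? The three distances come out as 1.56 Å for C4-O1 and 1.67 Å for C8-O1 and 1.82 Å for C4-O2 at the transition state. Set side by side, C8-O1 at the transition state, 1.67 Å, is longer than C4-O1, 1.56 Å, and C8-O1 at the transition state, 1.67 Å, is shorter than C4-O2, 1.82 Å.

How strong are the partial bonds? One convention is needed here: bond orders are Wiberg bond orders in the IAO basis and charges are IAO charges, at B3LYP-D3(BJ)/def2-SVP on the data set's geometries. The calculation gives a C4-O1 bond order of 0.75 at the transition state, a C8-O1 bond order of 0.62 and a C4-O2 bond order of 0.50. So the two partial bonds at C4 are less alike in strength than the forecaster pictured, with C4-O1 the stronger. The two bonds that stay in the nitrogen fragment show a C8-N6 bond order of 1.26 and an N6-O2 bond order of 1.02.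

How far has each bond come? On the bond that forms: C4-O1 stands at 69% of its change in bond order. On the two that break: C8-O1 stands at 36% of its change in bond order, and C4-O2 stands at 54% of its change in bond order. Over all three, on average the three forming and breaking bonds stand at 53% of their change in bond order, and the calculation gives a synchronicity of 0.84 at the transition state.

Where does the charge sit? The two oxygens carry -0.35 e on O1 at the transition state and -0.46 e on O2. The two carbons carry 0.14 e on C4 and 0.03 e on C8.

How are the energies counted? Throughout, energies are given in electronic energy at B3LYP-D3/TZVP in the gas phase, unless something else is named, and a barrier is counted from the reactant as the data set optimised it on its own. The energies are the RGD1 data set's own, at B3LYP-D3/TZVP; the set assigned the saddle point to this reaction with a trained classifier and reports no path followed from it at a DFT level; bond orders and charges are ours, at B3LYP-D3(BJ)/def2-SVP on the data set's geometries.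

How high is the saddle point? The calculation gives a barrier of 75.1 kcal/mol in electronic energy at B3LYP-D3/TZVP in the gas phase (above the reactant as the data set optimised it on its own).

Where do the products stand? The calculation gives a reaction energy of 18.7 kcal/mol in electronic energy at B3LYP-D3/TZVP in the gas phase (between the molecules of the two sides, each as the data set optimised it on its own).

And the way back? For the reverse reaction the calculation gives a reverse barrier of 56.4 kcal/mol in electronic energy at B3LYP-D3/TZVP in the gas phase (above the separate products, each as the data set optimised it on its own).

What became of each guess? On the height: the blind forecast of 42.0 kcal/mol for the barrier in electronic energy at B3LYP-D3/TZVP in the gas phase (above the reactant as the data set optimised it on its own) came out 33.1 kcal/mol too low.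

On the bond that forms at C4: the blind forecast of 2.00 Å for C4-O1 at the transition state came out 0.44 Å too long.

On the bond that breaks at C4: the forecast of 1.92 Å for C4-O2 came out 0.10 Å too long, which counts as a hit.

On the look of the saddle point: the blind forecast that the transition state would be central holds: the transition state is central.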